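On seeing the two structures, the forecaster thought of a four-centre addition of dihydrogen to a cumulated carbon-nitrogen double bond. Here are the reactants, so you can look for yourself: `[H][H]` and `[H]/N=C(\N)[N:7]=[C:1]=N`. The product is one molecule, `[H]/N=C(\N)[NH:7]/[CH:1]=N/[H]`. What has to change? Ha-Hb breaks, C1-Hb forms, and N7-Ha forms. The four reacting atoms make a ring of four at the saddle point.

How did the reasoning toward a barrier go? The forecaster reasoned that an addition of this kind, with no catalyst, would have poor orbital overlap and would have to stretch a very strong bond, so it expected a high barrier. It expected two features to bring that barrier down. The forecaster judged C1 to be strongly electrophilic. It reasoned that N7 would offer an in-plane lone pair, and, mistakenly, that the amidine group next to it should raise the basicity at nitrogen; bound through its carbon, that group in fact withdraws electron density from N7. The forecaster pictured the pair of them polarising the dihydrogen, with Ha expected to behave as a proton toward N7 and Hb as a hydride toward C1. It thought that the bend needed at C1 would cost some energy, but that this should be easier than distorting a simple imine.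

And the geometry? The forecaster expected the dihydrogen bond to be substantially stretched at the saddle point. It expected the hydride-like Hb to be well away from C1 there. On the look of the transition state, the forecaster reasoned that the energy released by the reaction would be offset by the distortion needed, so it guessed a central one.

Bond orders (Wiberg, IAO basis) and IAO charges are ours, at B3LYP-D3(BJ)/def2-SVP on the geometries of the RGD1 data set. The saddle point and the energies are that set's own: electronic energies at B3LYP-D3/TZVP in the gas phase, each side as the set optimised it, each molecule on its own. The set assigned the saddle point to this reaction with a trained classifier, and it reports no path followed from it at a DFT level.

Now take the items one by one, beginning with the geometry of the four-membered ring. What does the carbon end look like? The optimised saddle point has C1-Hb at 1.51 Å at the transition state. On this distance, the forecast of 1.50 Å for C1-Hb came out 0.01 Å too short, which counts as a hit. Opposite it in the ring you find N7-Ha at 1.39 Å, for which no value had been committed. Then the bond between the two hydrogens: the computed structure shows Ha-Hb at 0.99 Å. The forecast of 1.02 Å for Ha-Hb came out 0.03 Å too long, which counts as a hit.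

How high is the climb? The calculation finds a barrier above the separate reactants that comes to 65.4 kcal/mol. For that height, the blind forecast of 62.0 kcal/mol for the barrier came out 3.4 kcal/mol too low. Set the product beside the reactants and you get a reaction energy that comes to -28.5 kcal/mol. For the way back there is a reverse barrier of 93.8 kcal/mol above the product.

Lengths are one view of the saddle point; bond orders are the other. How far has each bond come? Among the two forming bonds, C1-Hb stands at 40% of its change in bond order at the transition state, and N7-Ha stands at 37% of its change in bond order. For the breaking bond, Ha-Hb stands at 65% of its change in bond order. Comparing it with the carbon end, Ha-Hb is further along than C1-Hb at the transition state. The fourth side of the ring changes as well, and the computed picture has N7-C1 with a bond order of 1.47 at the transition state. Averaging gives you one figure to hold on to: on average the three forming and breaking bonds stand at 47% of their change in bond order. Where does that place the saddle point between its two sides? Here the blind forecast that the transition state would be central holds: the transition state is central.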